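`C1CC[C:7]([CH:9]=[O:2])=[C:1]([CH3:6])C1`

Reactant end to begin with, every bond still as drawn. The ring has six carbons, four of them methylene groups, and the other two, C1 and C7, share the ring double bond. C7 carries the aldehyde group: C9 is joined to it, with O2 double-bonded to C9. C1 carries the methyl group, whose carbon is C6, and H6 is one of the three hydrogens on C6. The whole step as drawn: `C1CC[C:7]([CH:9]=[O:2])=[C:1]([CH3:6])C1>>C1CC/[C:7](=[CH:9]/[OH:2])[C:1](=[CH2:6])C1`. The step drawn here, read from left to right, is a [1,5] sigmatropic shift of hydrogen from a methyl group, cis to the carbonyl group, to the oxygen of an enone or enal, giving a dienol.

Comparing the two sides, H6 is bonded to C6 on the left and to O2 on the right, so H6-O2 forms and H6-C6 breaks. Counting hydrogens: C6 has three on the left and two on the right, O2 has none on the left and one on the right. No other atom changes its partners. The atoms between C6 and O2 read differently on the right too: C6-C1 rises to a double bond, C1-C7 drops to a single bond, C7-C9 rises to a double bond and C9-O2 drops to a single bond. The ring stays intact with its six carbons, now with a methylene end on C1 and, on C7, the carbon C9 carrying O2 and H6.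

For everything below, unless something else is named, an energy here is an electronic energy at B3LYP-D3(BJ)/def2-SVP in the gas phase and a barrier is counted from the minimum at the reactant end of the path, and the bond orders are of Wiberg's kind, in the IAO basis.

The atoms to keep an eye on along the path are H6, C6 and O2. Take H6 with its two partners: once 5% of the stretch of the path in which the bonds change lies behind, the electronic energy at B3LYP-D3(BJ)/def2-SVP in the gas phase has come to 9.8 kcal/mol above the minimum at the reactant end of the path; H6-O2 measures 1.80 Å (bond order 0.05), H6-C6 measures 1.10 Å (0.88).

Where on the path does the transition state lie? The transition state lies at 44% of the stretch of the path in which the bonds change. And how high is it? The calculation gives a 28.7 kcal/mol barrier above the minimum at the reactant end of the path, in electronic energy at B3LYP-D3(BJ)/def2-SVP in the gas phase. Beside it stands a 31.4 kcal/mol barrier above the minimum at the reactant end of the path, in electronic energy at ωB97M-V/def2-TZVP//B3LYP-D3(BJ)/def2-SVP in the gas phase.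

How far have the two bonds changed at the transition state? At the transition state the two forming and breaking bonds stand, on average, at 55% of their change in bond order; under 40% counts as early and over 60% as late, so it is central; the per cent of the stretch measures something else, the place on the way. Along the path the bonds change in one stage.

Now the same two bonds, H6-O2 and H6-C6, at the next point worth keeping: once 50% of the stretch of the path in which the bonds change lies behind, the electronic energy at B3LYP-D3(BJ)/def2-SVP in the gas phase has come to 27.6 kcal/mol above the minimum at the reactant end of the path; H6-O2 measures 1.13 Å (bond order 0.55), H6-C6 measures 1.50 Å (0.30). The point at 50% of that stretch is not the path's end: its energy stands 13.4 kcal/mol above the minimum at the product end of the path. The calculation puts the two ends of the path at a reaction energy of 14.2 kcal/mol between the minima at the two ends of the path, in electronic energy at B3LYP-D3(BJ)/def2-SVP in the gas phase.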